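On seeing `Fc1cccc([N:7]=[N+:6]=[N-:1])c1.CC(=O)[C:2]#[CH:9]>>CC(=O)[c:2]1[n:7](-c2cccc(F)c2)[n:6][n:1][cH:9]1`, a forecaster would first think of the acetyl group and expect it to draw electron density out of the triple bond. The step drawn here, read from left to right, is a 1,3-dipolar cycloaddition of an azide to an alkyne. Partner A is `[N-:1]=[N+:6]=[N:7]c1cccc(F)c1`, which bears N1, N6 and N7, and partner B is `[CH:9]#[C:2]C(C)=O`, which bears C2 and C9.

Read the labels with me. N7 carries the fluorophenyl ring, C2 carries the acetyl group, and C9 is the terminal alkyne carbon with its hydrogen. Two bonds form, N7-C2 and N1-C9. The product holds a five-membered ring of three nitrogens and two carbons.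

What would you reason from there? The forecaster reasoned that C9 would be the electrophilic site. It mistook N1 for the nucleophilic end, which in an azide is the substituted nitrogen, here N7. The forecaster thought that the fluorophenyl group on N7 would leave this picture unchanged. So, on the forecaster's reasoning, N1-C9 should be clearly shorter than N7-C2 at the transition state. The forecaster expected the acetyl group and the aryl ring to come together at N7-C2 and to stretch that contact.

How high should the climb be? The forecaster reasoned that the acetyl group should activate the alkyne. It judged that two neutral closed-shell partners should add with moderate ease.

And the look of the transition state? The saddle should come with both forming bonds still long. The forecaster reasoned that the large energy release should push the saddle toward the reactant side. It reasoned that the uneven making of the two bonds should move it back. The forecaster concluded that the transition state would be central.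

Now put the calculation beside all this. What follows is electronic energy at ωB97X-D/def2-TZVP on geometries from B3LYP-D3(BJ)/def2-SVP in the gas phase, with each barrier counted from the separated molecules, wherever nothing else is named. Start with the two ends of the step, where the calculation has a -71.3 kcal/mol reaction energy in electronic energy between the separate, relaxed molecules of the two sides at ωB97X-D/def2-TZVP//B3LYP-D3(BJ)/def2-SVP in the gas phase. Which frontier pair faces the narrower gap? The gap from the HOMO of partner A to the LUMO of partner B at B3LYP-D3(BJ)/def2-SVP, 4.8 eV, is smaller than the gap from the HOMO of partner B to the LUMO of partner A at B3LYP-D3(BJ)/def2-SVP, 6.1 eV. How high is the climb itself? Keeping the structures of the saddle point and of the minima on both sides as B3LYP-D3(BJ)/def2-SVP gave them, the barrier in electronic energy above the separated molecules in the gas phase is 10.6 kcal/mol at B3LYP-D3(BJ)/def2-SVP, 9.0 kcal/mol at B3LYP-D3(BJ)/6-31G(d), 13.2 kcal/mol at PBE0-D3(BJ)/def2-TZVP, 16.2 kcal/mol at ωB97X-D/6-311+G(d,p) and 18.6 kcal/mol at ωB97X-D/def2-TZVP. The blind forecast of 19.5 kcal/mol for the barrier in electronic energy above the separated molecules at ωB97X-D/def2-TZVP//B3LYP-D3(BJ)/def2-SVP in the gas phase was 0.9 kcal/mol too high, which counts as a hit.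

Now go to the saddle point and take the bond at the acetyl carbon. The optimised structure has N7-C2 at 2.26 Å at the transition state. The forecast of 2.40 Å for N7-C2 was 0.14 Å too long, which counts as a hit. Turn to the bond at the terminal carbon, where the calculation places N1-C9 at 2.05 Å. The forecast of 2.12 Å for N1-C9 was 0.07 Å too long, which counts as a hit. Side by side, N1-C9 at the transition state, 2.05 Å, is shorter than N7-C2, 2.26 Å. For scale, the finished ring has N7-C2 at 1.37 Å at the product end of the path and N1-C9 at 1.35 Å.

How far have the bonds come? The charges are IAO charges and the bond orders are of Wiberg's kind, in the IAO basis, at B3LYP-D3(BJ)/def2-SVP. Along the path the bonds change in one stage. At the saddle point you find a bond order of 0.23 for N7-C2 at the transition state and a bond order of 0.37 for N1-C9. Beside them stand a bond order of 2.09 for N6-N1 and a bond order of 2.48 for C2-C9. N7-C2 has made 19% of its change in bond order, and N1-C9 has made 26% of its change in bond order. The two forming bonds have made 23% of their change in bond order on average, and the calculation adds a synchronicity of 0.84 at the transition state. The blind forecast that the transition state would be central does not hold: this is an early transition state.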